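The bonds that have to be made and broken you read off the labels in `C/[CH:9]=[C:4](\C)[O:2][B:7](C)C.FC[CH:6]=[O:8]>>C[C@H:9]([C:4](C)=[O:2])[C@H:6](CF)[O:8][B:7](C)C`: C9-C6 and B7-O8 form, and O2-B7 breaks. The step drawn here, read from left to right, is an aldol addition of a boron enolate to an aldehyde over a ring of six in which boron passes from the enolate's oxygen to the aldehyde's. What are you looking at on the left? The enolate `C/[CH:9]=[C:4](\C)[O:2][B:7](C)C` is a boron compound: B7 bears two methyl groups and is attached through O2 to C4, and C4 is joined by a double bond to C9. C4 and C9 each bear one methyl group, and as drawn these two groups stand cis to each other. Its partner, the aldehyde `[O:8]=[CH:6]CF`, is fluoroacetaldehyde: C6 bears a hydrogen and a fluoromethyl group, and is joined by a double bond to O8. And what do you find on the right? You find one molecule, `C[B:7](C)[O:8][C@@H:6](CF)[C@H:9](C)[C:4](C)=[O:2]`, which is a ketone and a borinic ester at once. Where is the ketone? C4-O2 rises to a double bond, and C9-C4 drops to a single bond. What has become of the aldehyde? O8-C6 drops to a single bond. The new bond C9-C6 links the carbon with the methyl group to the carbon with the fluoromethyl group. Both C9 and C6 are stereocentres in the product, each drawn with a defined configuration. Both reaction energies are differences between the separate, relaxed molecules of the two sides, product side less reactant side; everything here is at B3LYP-D3(BJ)/def2-SVP in the gas phase, the geometries and harmonic frequencies too; throughout this class two molecules become one. For this step the calculation gives a reaction energy of -34.5 kcal/mol in electronic energy and of -30.1 kcal/mol with zero-point energy: its correction is +4.4 kcal/mol. The correction is a change in zero-point energy, the energy that every vibration keeps even at absolute zero: two molecules end as one, so free motion has turned into further vibrations, and the product side holds more zero-point energy. Whatever the class, over 22,029 computed steps in which two molecules become one, the largest with 28 non-hydrogen atoms, +4.5 kcal/mol is the median correction, and from +3.4 kcal/mol to +5.6 kcal/mol lie four in five; so a step of no known class is estimated by its electronic reaction energy plus 4.5 kcal/mol, with 1.1 kcal/mol as the margin. That margin comes from the classes counted, most of them cycloadditions, and holds less often outside them. +4.2 kcal/mol is the median correction of 54 counted steps of this one class; four in five of them lie from +3.5 kcal/mol to +4.8 kcal/mol; this step's own correction lies inside that range. To estimate the reaction energy with zero-point energy of a further step of this class, add 4.2 kcal/mol to its electronic reaction energy and allow 0.7 kcal/mol, as far as that range reaches from the median; a margin here is on the correction alone, not on the reaction energy's own accuracy. The coarser rule, worked on this step, gives -30.0 kcal/mol where the calculation has -30.1 kcal/mol: 0.1 kcal/mol apart, inside the coarser rule's margin of 1.1 kcal/mol. By the class's median, -34.5 kcal/mol plus 4.2 kcal/mol, the estimate for this step is -30.3 kcal/mol: a gap of 0.2 kcal/mol to the computed -30.1 kcal/mol, inside the class's margin of 0.7 kcal/mol; the nearer estimate is the coarser one.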